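`Fc1ccc([C:3]([CH:5]=[CH2:1])=[CH2:7])cc1.[CH2:2]=[CH2:9]`

Two bonds have to be made, C1-C2 and C7-C9. In the diene `[CH2:1]=[CH:5][C:3](=[CH2:7])c1ccc(F)cc1`, C1 and C7 are the methylene ends, and C3 carries the fluorinated aryl ring. In `[CH2:2]=[CH2:9]`, C2 and C9 are the two carbons that receive them. C1-C5, C3-C7 and C2-C9 each drop to a single bond, and C5-C3 rises to a double bond. The product `Fc1ccc([C:3]2=[CH:5][CH2:1][CH2:2][CH2:9][CH2:7]2)cc1` carries a six-membered ring of C3, C5, C1, C2, C9 and C7.

The step drawn here, read from left to right, is a Diels-Alder reaction.

At the saddle point the reacting atoms form a ring of six atoms. That saddle point and the minima on both sides were optimised at B3LYP-D3(BJ)/def2-SVP, and every other level here is a single point on those geometries. How high is the barrier of this step? How far does the number differ from one level to another on those structures? And how large is the reaction energy at each level?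

What follows is electronic energy at B3LYP-D3(BJ)/def2-SVP in the gas phase wherever nothing else is named, with each barrier counted from the separated molecules.

The differences come first. The first single point swaps the basis set alone, and in electronic energy in the gas phase, the change from B3LYP-D3(BJ)/def2-SVP to B3LYP-D3(BJ)/6-31G(d)//B3LYP-D3(BJ)/def2-SVP moves the barrier, counted from the separated molecules, by 0.5 kcal/mol, which counts as about the same. The second single point keeps that basis set and takes another functional, and in electronic energy in the gas phase, the change from B3LYP-D3(BJ)/def2-SVP to M06-2X/6-31G(d)//B3LYP-D3(BJ)/def2-SVP raises the barrier, counted from the separated molecules, by 2.2 kcal/mol. The third returns to the basis set of the geometry with another functional, and in electronic energy in the gas phase, the change from B3LYP-D3(BJ)/def2-SVP to ωB97X-D/def2-SVP//B3LYP-D3(BJ)/def2-SVP raises the barrier, counted from the separated molecules, by 4.2 kcal/mol. The fourth takes a new functional and a new basis set at once, and in electronic energy in the gas phase, the change from B3LYP-D3(BJ)/def2-SVP to ωB97M-V/def2-TZVP//B3LYP-D3(BJ)/def2-SVP raises the barrier, counted from the separated molecules, by 6.6 kcal/mol.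

Now the barriers themselves, in the same sequence. The reference for those differences is a 14.0 kcal/mol barrier in electronic energy above the separated molecules at B3LYP-D3(BJ)/def2-SVP in the gas phase. The first single point gives a 13.6 kcal/mol barrier in electronic energy above the separated molecules at B3LYP-D3(BJ)/6-31G(d)//B3LYP-D3(BJ)/def2-SVP in the gas phase. For the second, the calculation has a 16.3 kcal/mol barrier in electronic energy above the separated molecules at M06-2X/6-31G(d)//B3LYP-D3(BJ)/def2-SVP in the gas phase. The third brings an 18.2 kcal/mol barrier in electronic energy above the separated molecules at ωB97X-D/def2-SVP//B3LYP-D3(BJ)/def2-SVP in the gas phase. The fourth comes out with a 20.6 kcal/mol barrier in electronic energy above the separated molecules at ωB97M-V/def2-TZVP//B3LYP-D3(BJ)/def2-SVP in the gas phase.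

What of the reaction energy, taken through the levels in that sequence? The reference here is a -50.3 kcal/mol reaction energy in electronic energy between the separate, relaxed molecules of the two sides at B3LYP-D3(BJ)/def2-SVP in the gas phase. The first single point gives a -50.5 kcal/mol reaction energy in electronic energy between the separate, relaxed molecules of the two sides at B3LYP-D3(BJ)/6-31G(d)//B3LYP-D3(BJ)/def2-SVP in the gas phase. For the second, the computed value is a -55.1 kcal/mol reaction energy in electronic energy between the separate, relaxed molecules of the two sides at M06-2X/6-31G(d)//B3LYP-D3(BJ)/def2-SVP in the gas phase. The third brings a -57.0 kcal/mol reaction energy in electronic energy between the separate, relaxed molecules of the two sides at ωB97X-D/def2-SVP//B3LYP-D3(BJ)/def2-SVP in the gas phase. The fourth comes out with a -48.8 kcal/mol reaction energy in electronic energy between the separate, relaxed molecules of the two sides at ωB97M-V/def2-TZVP//B3LYP-D3(BJ)/def2-SVP in the gas phase.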